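In `CCC(=O)[C:2]([CH-:10][N+:3]#[C:7]C)=[C:1](C)[CH3:8]>>CCC(=O)/[C:2](=[CH:10]/[N:3]=[CH:7]/C)[C:1](C)=[CH2:8]`, a methyl group sits on the nitrile carbon C7, which is triply bonded to N3, the atom with the formal positive charge. N3 is joined to C10, which bears the formal negative charge and one hydrogen and is linked to C2. C2 carries a propanoyl group and is doubly bonded to C1. C1 bears two methyl groups: C8, which holds H8 among its three hydrogens, and a second one that takes no part in the bond changes. The step drawn here, read from left to right, is a [1,6] shift of hydrogen from a methyl group, cis to the dipole on the far carbon of the vinyl group, to the nitrile carbon of a C-vinyl nitrile ylide, giving a 2-azatriene. The H8-C8 bond breaks and the H8-C7 bond forms in the same step. C8-C1 rises to a double bond, C1-C2 drops to a single bond, and C2-C10 rises to a double bond. In the product `[CH2:8]=[C:1](C)/[C:2](=[CH:10]\[N:3]=[CH:7]\C)C(=O)CC`, C7 bears the former H8 beside its methyl group and is doubly bonded to N3, C8 is a methylene end, and the formal charges on N3 and C10 are gone. Both barriers are electronic energies in the gas phase, counted from the reactant at its lowest located minimum, on geometries from B3LYP-D3(BJ)/def2-SVP. 9.6 kcal/mol at B3LYP/def2-SVP, 8.6 kcal/mol at B3LYP-D3(BJ)/def2-SVP: this step's barrier moves by -1.0 kcal/mol between the two. Of its class 166 steps are computed alike: for them that move has a median of -1.9 kcal/mol, and eight of ten lie between -3.2 kcal/mol and -0.7 kcal/mol: this step lies inside that span. For a next step computed alike, put the B3LYP-D3(BJ)/def2-SVP barrier at the B3LYP/def2-SVP barrier plus the class's median, allowance 1.3 kcal/mol: in the class itself that held for eight of ten or more of the steps. Left as it stands, this step's 9.6 kcal/mol at B3LYP/def2-SVP lies 1.0 kcal/mol from its barrier at B3LYP-D3(BJ)/def2-SVP; the sum with the median, 7.7 kcal/mol, is 0.9 kcal/mol off, within the allowance. This step is not among the 166 steps counted.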